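`C=[N:7][CH2:1][C@H:8](N)[O:9]C>>C=[N:7][C@H:8](N)[CH2:1][O:9]C` Of the methoxy oxygen and the imine nitrogen, which atom is most negative at the transition state of the three places along the path?

The reactant `C=[N:7][CH2:1][C@H:8](N)[O:9]C` is a chain in which a methylene imine nitrogen is joined through a methylene group to a carbon that bears an amino group and a methoxy group; in the product `C=[N:7][C@H:8](N)[CH2:1][O:9]C` the two heteroatom groups have exchanged carbons. C8-N7 and C1-O9 form, C8-O9 and C1-N7 break, and the four reacting atoms make a ring of four at the transition state.

Atom by atom, the IAO charge, at B3LYP-D3(BJ)/def2-SVP, in e at the reactant end of the path, then at the transition state, then at the product end: C8 0.19, 0.13, 0.08; O9 -0.41, -0.55, -0.38; C1 -0.14, -0.07, -0.03; N7 -0.24, -0.37, -0.27. O9 is the oxygen of the methoxy group and N7 is the nitrogen of the methylene imine group, and the calculation finds that of the three places it is at the transition state that O9 is most negative: by 0.14 e against the reactant end of the path, by 0.17 e against the product end; of the three places it is at the transition state that N7 is most negative: by 0.13 e against the reactant end of the path, by 0.10 e against the product end. For these same two heteroatoms, each bonded to one of the neighbouring carbons C8 and C1, the two largest shifts toward negative charge among the labelled atoms on the way to the transition state are O9's and N7's: 0.14 e and 0.13 e. Summed without regard to sign, the charge on the labelled atoms is larger at the transition state than at either end of the path.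

The Wiberg bond orders (IAO basis, at B3LYP-D3(BJ)/def2-SVP) of the bonds that change, again at the reactant end of the path, the transition state and the product end: C8-N7 0.01, 0.17, 0.97; C1-O9 0.03, 0.37, 0.98; C8-O9 0.92, 0.18, 0.03; C1-N7 1.03, 0.37, 0.01. C8-O9 ties the methoxy oxygen to the carbon that bears the amino group, and C8-N7 is the new bond from the imine nitrogen to that same carbon; at the transition state C8-O9, which breaks, has gone through 84% of its change in bond order, the most among the bonds that form or break, and C8-N7, which forms, through 17%, the least. Reactant end of the path, transition state, product end: in that order, the sum of the Wiberg orders of the changing bonds that end at one atom: O9 (C1-O9 and C8-O9): 0.95, 0.55, 1.01, the transition state's the lowest of the three; N7 (C8-N7 and C1-N7): 1.04, 0.54, 0.98, the transition state's the lowest of the three. Lowest at the transition state, by 0.10 or more against both ends, in 95, neither lowest nor highest by that much in 5, highest in 0: that is how the sum of the orders of an atom's changing bonds stands in every 100 labelled atoms, in the steps computed for this set as this one was, that have two or more such bonds and are more negative at the transition state than at either end of the path; O9 is among the 95 with the lowest sum at the transition state; N7 is among the 95 with the lowest sum at the transition state.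

For this exchange of the methoxy group and the imine nitrogen between C8 and C1, the computed path has a barrier of 90.1 kcal/mol in electronic energy above the minimum at the reactant end of the path at ωB97M-V/def2-TZVP//B3LYP-D3(BJ)/def2-SVP in the gas phase.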